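A: Start with the atoms as drawn: `Cl[C:9](CCCC/[CH:5]=[CH:6]/[CH:1]=[CH2:2])=[CH2:3]>>Cl[C@@:9]12CCCC[C@@H:5]1[CH:6]=[CH:1][CH2:2][CH2:3]2`. C9 carries the chlorine and a chain of four methylene carbons that ends on C5, and C3 is a methylene end.

B: And the other side of the chain?

A: C5 carries one hydrogen and shares a double bond with C6. C1 shares a double bond with C2, which is a second methylene end.

B: Which bonds have to change?

A: C2-C3 forms and C5-C9 forms. C1-C6 rises to a double bond. C2-C1, C6-C5 and C3-C9 each drop to a single bond. The product as drawn holds two fused six-membered rings. At the saddle point the ring fusion is cis.

A: As drawn, from left to right, this step is an intramolecular Diels-Alder reaction.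

B: What would one expect for the energy of the whole step?

A: The forecaster reasoned that two sigma bonds in place of two pi bonds would make the step strongly downhill. It reasoned that the cis-fused product and the quaternary carbon bearing chlorine would trim that somewhat.

B: And for the climb?

A: The forecaster judged that chlorine would polarize the alkene only mildly, with no strong electronic acceleration. It reasoned that the chain would offset part of the cost of bending the diene. It argued that the new quaternary carbon and the folded chain would raise the barrier slightly.

B: Now the numbers?

A: One convention comes ahead of them: unless something else is named, barriers are counted from the reactant at its lowest located minimum and given in electronic energy, in the gas phase, at ωB97M-V/def2-TZVP//B3LYP-D3(BJ)/def2-SVP. The calculation gives a barrier of 32.9 kcal/mol at ωB97M-V/def2-TZVP//B3LYP-D3(BJ)/def2-SVP in the gas phase, in electronic energy, above the reactant at its lowest located minimum. On that height: the blind forecast of 26.0 kcal/mol for the barrier in electronic energy above the reactant at its lowest located minimum at ωB97M-V/def2-TZVP//B3LYP-D3(BJ)/def2-SVP in the gas phase came out 6.9 kcal/mol too low.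

B: What happens when the kind of energy changes?

A: Zero-point energy brings a barrier of 34.1 kcal/mol at ωB97M-V/def2-TZVP//B3LYP-D3(BJ)/def2-SVP in the gas phase, in electronic energy with zero-point energy, above the reactant at its lowest located minimum. Enthalpy gives a barrier of 32.7 kcal/mol at ωB97M-V/def2-TZVP//B3LYP-D3(BJ)/def2-SVP in the gas phase, in enthalpy, above the reactant at its lowest located minimum. The harmonic treatment yields a barrier of 38.1 kcal/mol at ωB97M-V/def2-TZVP//B3LYP-D3(BJ)/def2-SVP in the gas phase, in free energy (harmonic, 1 atm), above the reactant at its lowest located minimum. The low modes after Grimme yield a barrier of 36.5 kcal/mol at ωB97M-V/def2-TZVP//B3LYP-D3(BJ)/def2-SVP in the gas phase, in free energy (low modes after Grimme, 1 atm), above the reactant at its lowest located minimum.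

B: And the standard state?

A: A standard state is the reference at which a free energy is quoted, and for a dissolved species that reference is a fixed molar concentration. On the molar scale, the harmonic treatment has a barrier of 38.1 kcal/mol at ωB97M-V/def2-TZVP//B3LYP-D3(BJ)/def2-SVP in the gas phase, in free energy (harmonic, 1 M), above the reactant at its lowest located minimum. The Grimme treatment has a barrier of 36.5 kcal/mol at ωB97M-V/def2-TZVP//B3LYP-D3(BJ)/def2-SVP in the gas phase, in free energy (low modes after Grimme, 1 M), above the reactant at its lowest located minimum.

B: From where is all this counted?

A: From the reactant at its lowest located minimum. The path has a minimum of its own at the reactant end. Counted from there, the saddle point has a barrier of 26.9 kcal/mol at ωB97M-V/def2-TZVP//B3LYP-D3(BJ)/def2-SVP in the gas phase, in electronic energy, above the minimum at the reactant end of the path.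

B: Where does the step lead?

A: The step has a reaction energy of -44.6 kcal/mol at ωB97M-V/def2-TZVP//B3LYP-D3(BJ)/def2-SVP in the gas phase, in electronic energy, between the reactant and the product, each at its lowest located minimum. It shows a reaction energy of -43.3 kcal/mol at ωB97M-V/def2-TZVP//B3LYP-D3(BJ)/def2-SVP in the gas phase, in electronic energy, between the minima at the two ends of the path. It also shows a reaction energy of -40.1 kcal/mol at B3LYP-D3(BJ)/def2-SVP in the gas phase, in electronic energy, between the minima at the two ends of the path. On the balance of the step: the blind forecast of -36.0 kcal/mol for the reaction energy in electronic energy between the reactant and the product, each at its lowest located minimum at ωB97M-V/def2-TZVP//B3LYP-D3(BJ)/def2-SVP in the gas phase came out 8.6 kcal/mol too high.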